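Let's start with what you can read off the drawing. Here is the 4-chlorophenyl member as a reaction: `Clc1ccc(/[CH:7]=[S+:4]/[O-:5])cc1.CS[CH:3]=[CH2:1]>>CS[C@@H:3]1[C@@H:7](c2ccc(Cl)cc2)[S:4][O:5][CH2:1]1`. The first reactant is `Clc1ccc(/[CH:7]=[S+:4]/[O-:5])cc1`, a sulfine with the chain C7, S4 and O5, and with a hydrogen and the aryl ring on C7. The second is `CS[CH:3]=[CH2:1]`, with the methylthio group on C3 and a methylene end at C1. Which bonds must form? C7-C3 forms and O5-C1 forms. That closes a ring of five atoms, made of C1, C3, C7, S4 and O5.

Now the one change. Put the pentafluorophenyl group in place of the 4-chlorophenyl group and you have `Fc1c(F)c(F)c(/[CH:7]=[S+:4]/[O-:5])c(F)c1F`, while the partner stays `C=CSC`. Where does the change sit? It sits on C7, an atom that gains a bond. In the 4-chlorophenyl ring the chlorine stands opposite the ring carbon bonded to C7. In the pentafluorophenyl ring every other ring position holds a fluorine.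

What would you guess from these structures alone? The forecaster reasoned that electrons should flow from the alkene into the sulfine. It reasoned that a low barrier should need a strongly electrophilic C7. The forecaster expected the five fluorines to pull density from the sulfine and to ease the attack of C3 on C7. The forecaster judged that this gain should outweigh any penalty from the two fluorines nearest C7. The pentafluorophenyl member should then have the lower barrier, and the forecaster expected to see a gap in its favour.

Unless something else is named, an energy here is an electronic energy at ωB97M-V/def2-TZVP on geometries from B3LYP-D3(BJ)/def2-SVP in the gas phase, and a barrier is counted from the separated molecules. Each member's transition state is the exo one; the endo paths are not compared here. The blind forecast that the pentafluorophenyl member would have the lower barrier does not hold: the barrier in electronic energy above the separated molecules at ωB97M-V/def2-TZVP//B3LYP-D3(BJ)/def2-SVP in the gas phase for the pentafluorophenyl member, 22.6 kcal/mol, is higher than that for the 4-chlorophenyl member, 19.6 kcal/mol. As for the size of the difference, the blind forecast of 2.5 kcal/mol for the gap by which the pentafluorophenyl member would lie below the other, both barriers taken in electronic energy above the separated molecules at ωB97M-V/def2-TZVP//B3LYP-D3(BJ)/def2-SVP in the gas phase, came out 5.5 kcal/mol too large. In the calculation, the barrier in electronic energy above the separated molecules at ωB97M-V/def2-TZVP//B3LYP-D3(BJ)/def2-SVP in the gas phase of the 4-chlorophenyl member lies 3.0 kcal/mol below that of the pentafluorophenyl member.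

So what do you find at the two transition states? Before you read any charges, one convention: the charges are IAO charges and the bond orders are of Wiberg's kind, in the IAO basis, at B3LYP-D3(BJ)/def2-SVP. The group stands on C7. The bonds to ask about are C7-C3 and then O5-C1. How far has each come, and what charges sit on C7, O5, C3 and C1? The transition state is early in both members. Across these atoms and bonds, the two members are about the same in the mean share of their change in bond order that the two forming bonds have made, the charge on C7, the charge on O5, the charge on C3, the charge on C1 and the synchronicity, all at the transition state.

Where does the step end? The ring at the end is `CS[C@H]1COS[C@@H]1c1ccc(Cl)cc1` for the 4-chlorophenyl member and `CS[C@@H]1COS[C@H]1c1c(F)c(F)c(F)c(F)c1F` for the pentafluorophenyl member. The reaction energy in electronic energy between the separate, relaxed molecules of the two sides at ωB97M-V/def2-TZVP//B3LYP-D3(BJ)/def2-SVP in the gas phase for the pentafluorophenyl member, -32.9 kcal/mol, is higher than that for the 4-chlorophenyl member, -34.9 kcal/mol.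

And with the method behind the geometries? The barrier in electronic energy above the separated molecules at B3LYP-D3(BJ)/def2-SVP in the gas phase for the 4-chlorophenyl member, 8.4 kcal/mol, is lower than that for the pentafluorophenyl member, 11.0 kcal/mol.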